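`[H]/N=[CH:9]\[C:3](=C)/[C:1](C)=[CH:8]\C`

C9-C8 has to form and C3-C9 has to break, in this step: `[H]/N=[CH:9]\[C:3](=C)/[C:1](C)=[CH:8]\C>>[H]/N=[CH:9]\[C@@H:8](C)[C:1](C)=[C:3]=C`. What is called its class here: steps of two public data sets, computed anew, whose bonds form, break and change in order between the same elements and in the same pattern as this one's.

What is the reactant? It is a neutral, open-chain diene that carries an imine. C3 is the branching atom: it bears a methylene end through a double bond, and single bonds to C9 and C1. C1 carries a methyl group and a double bond to C8. C8 carries a methyl group and one hydrogen. C9 carries one hydrogen and a double bond to a nitrogen, and that nitrogen bears one hydrogen.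

Which atom changes its partner? C9 does. C3-C9 breaks and C9-C8 forms, and C9 keeps its hydrogen and its double bond to nitrogen in the same step. The imine unit leaves C3 and arrives at C8, the atom on the other side of C1.

What becomes of the chain between C3 and C8? C3-C1 rises to a double bond and C1-C8 drops to a single bond. The double bond from C3 to its methylene end is drawn on both sides, and the methyl group on C1 stays in place.

What shape do the reacting atoms take? At the saddle point C9, C3, C1 and C8 form a ring of four atoms.

What is new in the product? C3 now bears two double bonds, one to C1 and one to the methylene end: an allene. C8 now bears C9, C1, a methyl group and a hydrogen: four different groups, and the product is drawn with one configuration at that stereocentre.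

Geometries from B3LYP-D3(BJ)/def2-SVP; on them electronic energies in the gas phase, barriers from the minimum at the reactant end of the path. 88.0 kcal/mol at B3LYP/def2-SVP, 88.1 kcal/mol at B3LYP-D3(BJ)/def2-SVP: this step's barrier moves by +0.1 kcal/mol between the two. For that change the class's median is -0.4 kcal/mol over 808 steps computed alike; eight of ten lie between -1.4 kcal/mol and +0.4 kcal/mol; this step lies inside that span. The class's median move, -0.4 kcal/mol, is small: what counts on a next step of this class computed alike is the allowance: the barrier at B3LYP/def2-SVP with the median added came within 1.0 kcal/mol of the barrier at B3LYP-D3(BJ)/def2-SVP in eight of ten or more of these steps. For this step the sum is 87.6 kcal/mol and the barrier at B3LYP-D3(BJ)/def2-SVP 88.1 kcal/mol: 0.5 kcal/mol apart, within the allowance; without the median added the miss is 0.1 kcal/mol; this step is itself among the 808 steps counted.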